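`O=c1o[cH:5][cH:7][cH:4][c:9]1C(F)(F)F.CC(C)(C)[C:1]#[CH:2]>>CC(C)(C)[C:1]1=[CH:2][C@H:5]2OC(=O)[C@:9]1(C(F)(F)F)[CH:4]=[CH:7]2`

`O=c1o[cH:5][cH:7][cH:4][c:9]1C(F)(F)F.CS[C:1]#[CH:2]>>CS[C:1]1=[CH:2][C@H:5]2OC(=O)[C@:9]1(C(F)(F)F)[CH:4]=[CH:7]2`

The two reactions shown share their class: either one, taken from left to right as drawn, is a Diels-Alder reaction of a 2-pyrone with an alkyne.

The tert-butyl member and the methylthio member hold the same pyrone on the left-hand side, a six-membered ring of five carbons and one oxygen, with a carbonyl group in the ring. Around this ring, C5 is bonded to the ring oxygen and to C7, C7 to C4, and C4 to C9, which carries the trifluoromethyl group and is bonded to the carbonyl carbon. Beside the pyrone stands a terminal alkyne, with a hydrogen on C2. The right-hand side of each member is one bicyclic molecule: C5 and C9 are its bridgehead atoms, joined by three bridges of two atoms each, namely C7 and C4, C2 and C1, and the ring oxygen and the carbonyl carbon. Two bonds form in both members: C9-C1 and C5-C2. No drawn bond is gone entirely. C9-C4 drops to a single bond. C7-C5 drops to a single bond. C4-C7 rises to a double bond. C1-C2, a triple bond on the left-hand side, is a double bond on the right-hand side. The one changed group is the substituent on C1: a tert-butyl group in the tert-butyl member, and a methylthio group, bonded through sulfur, in the methylthio member. On each side it sits on an atom whose bonds change: on the left-hand side on an alkyne carbon, on the right-hand side on a carbon of the double bond C1-C2, next to C9.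

One definition serves both members: right-hand side less left-hand side, taken between the separate, relaxed molecules of the two sides; reactants and products keep the structures optimised at B3LYP-D3(BJ)/def2-SVP, at whichever level their energy is computed; two reaction energies within 1.0 kcal/mol of each other are too close to call; otherwise the more negative one is named as the lower; gas phase and electronic energy are common to the four reaction energies. Taken at M06-2X/def2-TZVP, the reaction energy is -27.3 kcal/mol in the tert-butyl member's case and -32.4 kcal/mol in the methylthio member's, so that the methylthio member lies 5.1 kcal/mol lower. The tert-butyl member has a reaction energy of -32.1 kcal/mol at ωB97M-V/def2-TZVP, the methylthio member one of -37.3 kcal/mol, so that the methylthio member lies 5.2 kcal/mol lower. The difference, the methylthio member's reaction energy less the tert-butyl member's, is what a formal exchange would cost or give: the methylthio member's reaction forwards together with the tert-butyl member's backwards. The tert-butyl member's reaction energy shifts by -4.8 kcal/mol between M06-2X/def2-TZVP and ωB97M-V/def2-TZVP; the methylthio member's shifts by -4.9 kcal/mol; the difference between the two changes by 0.1 kcal/mol, from -5.1 kcal/mol to -5.2 kcal/mol. For this class the count runs over 533 pairs, which draw on 315 reactions: by size, reaction energies shift by 4.8 kcal/mol in the median and differences change by 0.5 kcal/mol; eight in ten differences change by no more than 0.8 kcal/mol; of 421 pairs with a lower member at M06-2X/def2-TZVP, that member is still the lower at ωB97M-V/def2-TZVP in 389, the other one in none, and the call is too close in 32; this pair is part of that count. Looking ahead to the next pair of this class, take the difference at ωB97M-V/def2-TZVP to be its value at M06-2X/def2-TZVP: within 0.8 kcal/mol of that value eight times out of ten; of the 421 ranked pairs the ranking survives in 389; one reaction energy alone shifts by 4.8 kcal/mol in the median, at least double the 0.5 kcal/mol of a difference; the counts compare one setting with the other and give no verdict on either level. Carried over unchanged, this pair's difference would be off by 0.1 kcal/mol, within the 0.8 kcal/mol allowed; at M06-2X/def2-TZVP as at ωB97M-V/def2-TZVP, the lower reaction energy belongs to the methylthio member.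

How often such an estimate holds was counted on some computed cases of the class; for further cases it may hold less often.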